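Take the bonds to be made and broken in `O=[C:6]=[CH:3]Br.Clc1ccccc1[CH:7]=[O:4]>>O=[C:6]1[C@H:3](Br)[C@@H:7](c2ccccc2Cl)[O:4]1`: C3-C7 forms, C6-O4 forms, and neither of the other two bonds that change comes apart. As drawn, from left to right, this step is a [2+2] cycloaddition of a ketene with a carbonyl compound to a beta-lactone.

What are you looking at on the left? The first molecule, `O=[C:6]=[CH:3]Br`, is bromoketene. Its chain runs from the terminal oxygen through C6 to C3: C6 carries a double bond to that oxygen and a double bond to C3, and C3 bears one hydrogen and the bromine. The second molecule, `Clc1ccccc1[CH:7]=[O:4]`, is an aromatic aldehyde. C7 is the aldehyde carbon, with one hydrogen, a double bond to O4 and a bond to a benzene ring. That ring carries chlorine on the carbon next to the one joined to C7.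

Which atoms meet? C3 of the ketene meets C7 of the aldehyde, and C6 of the ketene meets O4 of the aldehyde. Each molecule gives up a double bond: C3-C6 drops to a single bond, and C7-O4 drops to a single bond. The other oxygen on C6 is untouched, doubly bonded to C6 on both sides as drawn.

What is new in `O=[C:6]1[C@H:3](Br)[C@@H:7](c2ccccc2Cl)[O:4]1`? A four-membered ring of C3, C6, O4 and C7, closed by the two new bonds. C6 now bears the ring oxygen O4 beside its carbonyl oxygen. C3 holds its bromine and hydrogen, C7 holds its hydrogen and the chlorinated aromatic ring, and both are drawn as stereocentres.

Both barriers are electronic energies in the gas phase, counted from the separated molecules, on geometries from B3LYP-D3(BJ)/def2-SVP. The barrier of this step: 10.1 kcal/mol at B3LYP-D3(BJ)/def2-SVP; 12.4 kcal/mol at B3LYP-D3(BJ)/def2-TZVP; the move, +2.3 kcal/mol. In its class, 357 steps computed alike, the same change comes to +3.0 kcal/mol in the median and to between +2.2 kcal/mol and +4.1 kcal/mol in eight of ten: this step lies inside that span. Add the class's median to a barrier at B3LYP-D3(BJ)/def2-SVP: in eight of ten or more of these steps the sum lay within 1.1 kcal/mol of the barrier at B3LYP-D3(BJ)/def2-TZVP; on a next step of the class allow for as much. Held against this step: the sum, 13.1 kcal/mol, lies 0.7 kcal/mol from the barrier at B3LYP-D3(BJ)/def2-TZVP, 12.4 kcal/mol: inside the allowance.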